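Student: What can I read off the structures of this step, atom by atom?

Tutor: Begin with the groups on and next to the reacting atoms, in the reaction as drawn: `CC[N+:7](=[CH2:4])[O-:8].FC(F)(F)[C:6]#[CH:9]>>CC[N:7]1[CH2:4][CH:9]=[C:6](C(F)(F)F)[O:8]1`. As drawn, from left to right, this step is a 1,3-dipolar cycloaddition of a nitrone to an alkyne.

The left side holds two molecules. In the nitrone, N7 carries an ethyl group and the positive formal charge. It is doubly bonded to C4, a methylene end with two hydrogens, and singly bonded to O8, which carries the negative formal charge. The alkyne is terminal: C9 bears one hydrogen, and C6, at the other end of the triple bond, bears the trifluoromethyl group.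

The right side holds one neutral molecule, with a ring of five atoms running N7, C4, C9, C6, O8, closed by the bond between O8 and N7. Two bonds are new on this side. C4-C9 forms between the methylene end and the hydrogen-bearing alkyne carbon, and O8-C6 forms between the oxygen and the carbon that holds the trifluoromethyl group. No connection between two atoms is gone outright in the drawing. C4-N7 drops to a single bond, and C9-C6 drops from a triple to a double bond. Both formal charges are gone.

The geometries come from B3LYP-D3(BJ)/def2-SVP and stay the same at both levels; each reaction energy is taken between the separate, relaxed molecules of the two sides; the energies are electronic, in the gas phase. At M06-2X/def2-TZVP this step's reaction energy is -52.7 kcal/mol; at ωB97M-V/def2-TZVP it is -54.2 kcal/mol: the reaction energy shifts by -1.5 kcal/mol. Among the 416 steps counted for this class, the shift has its median at -2.8 kcal/mol; -3.7 kcal/mol to -1.9 kcal/mol holds eight of ten; among those counted, this step lies over that span. As to a further step of the class, the estimate of the reaction energy at ωB97M-V/def2-TZVP is the value at M06-2X/def2-TZVP less 2.8 kcal/mol; the margin is 0.9 kcal/mol, as far as that span reaches from the median; such a margin covers the move from one level to the other and says nothing of the error left at the second. On this step: -52.7 kcal/mol less 2.8 kcal/mol gives -55.5 kcal/mol, against -54.2 kcal/mol at ωB97M-V/def2-TZVP, 1.3 kcal/mol away, outside the margin.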